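Let us put the step on the board and read it slowly: `C[Se@@:1]([CH2:9][C:2](c1ncco1)=[CH2:3])=[O:7]>>C[Se:1][O:7][CH2:3][C:2](c1ncco1)=[CH2:9]`. The step drawn here, read from left to right, is a [2,3]-sigmatropic rearrangement of an allylic sulfoxide or selenoxide (the Mislow-Evans type).

The forecaster pictured O7 swinging over to C3 while C9-Se1 loosened. The forecaster thought of the atoms Se1, O7, C3, C2 and C9 as a ring of five atoms at the transition state.

Before we follow that thought further, we should look at what the drawing itself gives us. On the left, Se1 carries the methyl group, O7 and the methylene carbon C9. C9 is bonded to C2, and C2 carries the oxazolyl ring and the terminal methylene C3. On the right, O7 has stayed on Se1 and is now bonded to C3 as well. So C3-O7 forms and C9-Se1 breaks. C2-C9 rises to a double bond, C3-C2 drops to a single bond, and Se1-O7 drops to a single bond. The methyl group and the oxazolyl ring keep their places throughout.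

Now back to the reasoning from the structures. How high should the climb be? The forecaster reasoned that no charge separation would arise on the way. It argued that a polar and weak selenium-oxygen bond and a strong new carbon-oxygen bond should make the step exergonic. It judged that the oxazolyl group on C2 should delocalize some of the partial positive character at C2 and trim the barrier, but this rests on a mistaken premise: an allyl unit spreads positive charge over its end carbons, not onto the middle carbon C2 or into a group there. From these arguments the forecaster inferred a figure for the barrier.

What about the two bonds that change by drawing? The forecaster expected the forming bond C3-O7 to be long at the saddle point. It expected the breaking bond C9-Se1 to be clearly stretched.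

And the look of the transition state as a whole? The forecaster argued that making and breaking should be fairly synchronous in a cyclic rearrangement. It argued that the exergonic character should pull the structure only slightly toward the reactant side. The forecaster concluded that the transition state would be central.

With all that written down, we can turn to the calculation and fix our terms. The level is PBE0-D3(BJ)/def2-TZVP//B3LYP-D3(BJ)/def2-SVP in the gas phase and the energies are given in free energy (harmonic, 1 atm), unless something else is named; a barrier is counted from the minimum at the reactant end of the path. We take the two ends of the path to begin with, and the calculation has a reaction energy of -7.2 kcal/mol in free energy (harmonic, 1 atm) between the minima at the two ends of the path at PBE0-D3(BJ)/def2-TZVP//B3LYP-D3(BJ)/def2-SVP in the gas phase. The climb comes out as a 14.8 kcal/mol barrier in free energy (harmonic, 1 atm) above the minimum at the reactant end of the path at PBE0-D3(BJ)/def2-TZVP//B3LYP-D3(BJ)/def2-SVP in the gas phase. The blind forecast of 16.0 kcal/mol for the barrier in free energy (harmonic, 1 atm) above the minimum at the reactant end of the path at PBE0-D3(BJ)/def2-TZVP//B3LYP-D3(BJ)/def2-SVP in the gas phase was 1.2 kcal/mol too high, which counts as a hit.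

Next we go to the geometry, beginning with the bond that breaks. For this bond the optimised structures have a C9-Se1 distance of 2.01 Å at the reactant end of the path and a C9-Se1 distance of 2.41 Å at the transition state. The forecast of 2.40 Å for C9-Se1 was 0.01 Å too short, which counts as a hit.

The bond that forms comes next on the board. Here the computed structures show a C3-O7 distance of 1.43 Å at the product end of the path and a C3-O7 distance of 2.04 Å at the transition state. The forecast of 2.10 Å for C3-O7 was 0.06 Å too long, which counts as a hit.

That leaves the question of how far the saddle point has come, and for it we need two more measures. Charges are IAO charges and bond orders are Wiberg bond orders in the IAO basis, at B3LYP-D3(BJ)/def2-SVP. On selenium we write down Se1 with a charge of 1.10 e at the reactant end of the path and Se1 with a charge of 0.79 e at the transition state. On oxygen we write down O7 with a charge of -0.87 e at the reactant end of the path and O7 with a charge of -0.71 e at the transition state. Around the allyl frame the saddle point has C2-C9 with a bond order of 1.33 and C3-C2 with a bond order of 1.43, with Se1-O7 with a bond order of 1.15 on the selenium side. For the two bonds that form and break, we read C3-O7 with a bond order of 0.38 and C9-Se1 with a bond order of 0.48. C3-O7 has covered 37% of the way to its product bond order, and C9-Se1 has covered 42% of the way to its product bond order. On average the two forming and breaking bonds stand at 39% of their change in bond order. The blind forecast that the transition state would be central does not hold: the saddle point is early.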